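`C(C(N(C[CH:2]=[CH2:6])c1c(cc(C(OC)=O)c[c:3]1)Br)=O)Sc1c(cncn1)-c1c2c(ccc1)cccc2`

Here is the question for today: how far apart do C2 and C3 stand at the transition state, and how high is the barrier? Look at the reaction as drawn: `C(C(N(C[CH:2]=[CH2:6])c1c(cc(C(OC)=O)c[c:3]1)Br)=O)Sc1c(cncn1)-c1c2c(ccc1)cccc2>>C1N(C(=O)CSc2ncncc2-c2cccc3ccccc32)c2[c:3]([C@H:2]1[CH2:6])cc(cc2Br)C(OC)=O`. The drawing shows a closure of a five-membered ring by an aryl radical at an allyl group.

Begin with what you can read off the drawing. Which atoms react? C3 is the ring carbon that carries the radical, and it stands next to the ring carbon bearing nitrogen. That nitrogen carries the allyl group: C2 is the inner alkene carbon of that group, with one hydrogen, and C6 is its terminal methylene carbon. What has to change? C2-C3 forms, and no drawn bond breaks. C6-C2 becomes a single bond, and in the product the radical stands on C6, a methylene group attached to the new ring. What else is nearby? A bromine stands on the ring carbon at the other side of the nitrogen-bearing carbon, and the ester group lies two ring carbons along from C3. The nitrogen also bears a carbonyl group, with a sulfur-linked ring system behind it.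

So how long is the forming bond? The calculation yields a C2-C3 distance of 2.29 Å at the transition state, beside C6-C2 at 1.35 Å at the saddle. How does that second length compare with the two drawn structures? Set it beside a C6-C2 distance of 1.32 Å at the path's start and C6-C2 at 1.48 Å at the path's product end. The new ring bond measures C2-C3 at 1.52 Å at the product end of the path.

Now the energy. For what comes next, barriers count from the starting minimum, in gas-phase electronic energy. A neural network potential named OrbMol v2 supplied energies and coordinates. How high is the climb? The calculation returns a barrier that comes to 3.5 kcal/mol. And where does the step finish? It comes with a -32.5 kcal/mol reaction energy from start to end of the path. The path began from a single starting conformer. The potential approximates ωB97M-V with def2-TZVPD.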